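Of the two hydrogens on our board, which one stands closer to its new oxygen at the saddle point? Let us put the step up as drawn: `C=C(C[C@](C)(O)[C@](OC)([O-:2])[NH2+:6]CCC)C(=O)O.c1cc[nH:5][c:3](=[O:8])c1>>C=C(C[C@](C)(O)[C@](OC)([OH:2])[NH:6]CCC)C(=O)O.c1cc[n:5][c:3]([OH:8])c1`. The drawing shows a proton relay through 2-pyridone that turns a zwitterionic tetrahedral adduct into the neutral form.

We read the left side slowly. In the substrate one carbon carries the methoxy group, O2 with its negative charge, and N6 with its positive charge. N6 also bears H6, another hydrogen and the propyl chain. In the pyridone, N5 bears H5 and is bonded to C3, and C3 carries O8 as a carbonyl oxygen. On the right side, O2 bears the former H5 and O8 bears the former H6, and the two nitrogens have lost those hydrogens.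

So we write down two bonds that form, O2-H5 and H6-O8, and two that break, N6-H6 and N5-H5. O8-C3 drops to a single bond. Notice the neighbours. O2 and N6 sit on one carbon of the substrate, so the atom that takes a hydrogen and the atom that gives one up are attached to the same centre. N5 and O8 are both attached to C3, so the pyridone has the same arrangement. What, then, are the four lengths at the transition state, and how high is the barrier to this exchange?

For the two bonds that break, the reactant gives us N6-H6 at 1.05 Å in the path's first minimum and N5-H5 at 1.05 Å at the path's start. Now we turn to the saddle point. At the oxygens, O2-H5 at the saddle, 1.15 Å, is shorter than H6-O8, 1.44 Å. At the nitrogens, N5-H5 at the transition state, 1.35 Å, is longer than N6-H6, 1.12 Å. On the right-hand side the two new bonds appear with O2-H5 at 0.99 Å at the end of the path and H6-O8 at 1.00 Å at the path's product end.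

Lengths to different atoms are awkward to compare, so we want a second measure, and one note goes on the board: bond orders are of Wiberg's kind, from GFN2-xTB. For the two bonds to oxygen, the calculation returns an O2-H5 bond order of 0.51 in the transition structure and an H6-O8 bond order of 0.22. The two bonds to nitrogen come with an N6-H6 bond order of 0.66 and an N5-H5 bond order of 0.36. The ring contributes an O8-C3 bond order of 1.38.

How high is the climb, then? One convention comes in here: gas-phase electronic energy is meant, measured from the minimum at the start of the path, except where stated; at the reactant end the molecules lie together as a single complex. The origin of both energies and geometries is OrbMol v2 (a neural network potential). This step has a 4.5 kcal/mol barrier. And the balance of the two sides comes out as a reaction energy of -3.4 kcal/mol, between the two end minima, where the products lie together as one complex. The path was followed from a single initial conformer. The potential was fitted to ωB97M-V with def2-TZVPD. One shift fitted to DFT on like steps lowered the energy of the saddle point by three tenths of a kcal/mol.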